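The reaction `C=CC[N:1]=[N+:2]=[N-:9].C[C:7](C)=[CH2:8]>>C=CC[N:1]1[N:2]=[N:9][C:7](C)(C)[CH2:8]1` has two bonds to make, N1-C8 and N9-C7, and none to break outright: N1-N2 drops to a single bond, and C8-C7 drops to a single bond. On the left stands an allyl azide, a chain of three nitrogens in which N1 carries the allyl group, N2 is the middle atom and N9 is the free terminus. Beside it stands isobutene, whose double bond joins C7, the carbon bearing two methyl groups, to C8, a methylene end. Each end of the nitrogen chain meets one end of that double bond: N1 pairs with C8, and N9 pairs with C7. N2 takes no new partner; it is bound to N1 and N9 on both sides of the arrow. Read around the product, the ring runs N1, N2, N9, C7, C8 and back to N1, five atoms in all, with the double bond between N2 and N9, the two methyl groups on C7 and the allyl group on N1. The allyl group has a double bond of its own, which carries no label and stands unchanged in the product. Of the two carbon-carbon double bonds on the left, then, C8-C7 is the one that reacts. No atom leaves, and the two molecules add into one. At the transition state the reacting atoms N1, N2, N9, C7 and C8 form a ring of five atoms. How high that saddle point stands is a question the structures leave to the calculation.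

Each number in a solvent rests on single points at the gas-phase geometries, in electronic energy at B3LYP-D3(BJ)/def2-SVP, and is set against the gas phase; the barrier is counted from the complex of the two partners; up to 0.5 kcal/mol counts as about the same. For this step, the calculation finds a barrier of 19.5 kcal/mol in the gas phase. With the conductor-like model, acetonitrile raises the barrier by 0.7 kcal/mol; toluene raises it by 0.4 kcal/mol: the second counts as about the same as in the gas phase. With SMD, acetonitrile raises the barrier by 0.1 kcal/mol; toluene lowers it by 0.4 kcal/mol: both count as about the same as in the gas phase. For toluene SMD leaves the barrier 0.8 kcal/mol below the conductor-like model's, the larger of the two gaps between the models. By charge is meant the IAO charge. The labelled atoms are the azide nitrogens N1, N2 and N9 and the alkene carbons C7 and C8; at them N1-C8 and N9-C7 form, N1-N2 drops to a single bond, and C8-C7 drops to a single bond. At the transition state the labelled atoms bear 0.32 e less charge, signs aside, than at the reactant end of the path. Take 100 steps computed alike whose labelled atoms bear over 0.10 e less charge, signs aside, at the transition state: acetonitrile in the conductor-like model lowers the barrier in 31 of them, leaves it about the same in 36 and raises it in 33; this step is among the 33 with the higher barrier; in SMD acetonitrile leaves this step's barrier about the same.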